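`[CH2:1]=[N+:9]=[N-:5].N#CC[C:3]#[CH:8]>>N#CC[C:3]1=[CH:8][CH2:1][N:9]=[N:5]1`

`Clc1ccc([CH:1]=[N+:9]=[N-:5])cc1.N#CC[C:3]#[CH:8]>>N#CC[C:3]1=[CH:8][C@H:1](c2ccc(Cl)cc2)[N:9]=[N:5]1`

The two reactions shown share their class: either one, taken from left to right as drawn, is a 1,3-dipolar cycloaddition of a diazo compound to an alkyne.

One of the two hydrogens on C1 of the hydrogen member is replaced in the 4-chlorophenyl member by a 4-chlorophenyl group. The left-hand side of each reaction holds two molecules. One is the diazo compound, a chain of C1, N9 and N5 with double bonds C1-N9 and N9-N5, a formal positive charge on N9 and a formal negative charge on N5. The other, the same molecule in both members, is an alkyne: C3 and C8 share a triple bond, C8 carries a hydrogen, and C3 carries a methylene group that bears a cyano group.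

The right-hand side holds one molecule, with a ring of five atoms joined in the sequence C1, C8, C3, N5, N9. Two bonds form, C1-C8 and N5-C3. C1-N9 drops to a single bond. C8-C3, a triple bond on the left-hand side, is a double bond on the right-hand side. No connection between two atoms is gone outright; what is gone is the pair of formal charges on N9 and N5.

The 4-chlorophenyl group stands on C1 on both sides, and so on an atom whose bonds change: on the left-hand side at the carbon end of the diazo chain, on the right-hand side at the ring carbon between C8 and N9. The chlorine stands on the phenyl ring, para to the carbon joined to C1, further off from the bonds that change.

Only the medium changes; the reaction energies stay electronic and at B3LYP-D3(BJ)/def2-SVP; the same structures, those optimised in the gas phase, are used in both media; one definition serves both members: right-hand side less left-hand side, taken between the separate, relaxed molecules of the two sides; lower means further towards the negative; at 1.0 kcal/mol or less apart, two reaction energies are too close to call.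

The hydrogen member's reaction energy in the gas phase amounts to -58.7 kcal/mol, the 4-chlorophenyl member's to -52.1 kcal/mol: the hydrogen member is lower in reaction energy by 6.6 kcal/mol.

The hydrogen member has a reaction energy of -59.0 kcal/mol in a conductor-like polarizable continuum model of toluene, the 4-chlorophenyl member one of -52.2 kcal/mol: a difference of 6.8 kcal/mol, and the hydrogen member lies lower.

Run the 4-chlorophenyl member's reaction forwards and the hydrogen member's backwards, on paper: the energy of that exchange is the 4-chlorophenyl member's reaction energy less the hydrogen member's.

The step from the gas phase to the conductor-like model of toluene changes the reaction energy of the hydrogen member by -0.3 kcal/mol and that of the 4-chlorophenyl member by -0.1 kcal/mol; with its sign, the difference is +6.6 kcal/mol before and +6.8 kcal/mol after the change, 0.2 kcal/mol apart.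

In this class, where 329 pairs of 315 reactions are counted, 0.3 kcal/mol is the median size of a difference's change, 0.5 kcal/mol that of a reaction energy's shift; in eight pairs out of ten the change is 0.8 kcal/mol or less; a lower member is named in the gas phase in 261 pairs; in the conductor-like model of toluene that member stays lower in 241, gives way in none, and the call is too close in 20; this pair was itself counted.

Given a further pair from this class, take the difference in the conductor-like model of toluene to be its value in the gas phase: within 0.8 kcal/mol of that value eight times out of ten; in 241 of the 261 ranked pairs the lower member stays the same; one reaction energy alone shifts by 0.5 kcal/mol in the median, more than the 0.3 kcal/mol of a difference but short of double; the accuracy of the continuum model is not what these counts test.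

The rule, applied to this pair, misses by 0.2 kcal/mol, within the 0.8 kcal/mol allowed; the hydrogen member stays the lower member, in the gas phase and in the conductor-like model of toluene.

How often such an estimate holds was counted on some computed cases of the class; for further cases it may hold less often.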